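`Clc1cccc([C:5](=[CH:6]/[CH:11]=[CH2:9])/[CH:8]=[CH:2]\[CH3:10])c1`

Which of the two hydrogen shifts open to `C=C/C=C(\C=C/C)c1cccc(Cl)c1` has the lower barrier, and how do their transition states compare?

The drawn molecule has a chain of seven carbons, running C10, C2, C8, C5, C6, C11, C9, with three double bonds in a row: C2-C8, C5-C6 and C11-C9. C5 stands in the middle of this chain and carries the chlorophenyl ring. C6, next to it on one side, carries the vinyl group made up of C11 and the methylene end C9. C8, next to it on the other side, leads on to C2, and C2 carries the methyl group C10. H10 is one of the three hydrogens of that methyl group.

Both paths take H10 away from C10. In both of them the H10-C10 bond breaks, C10-C2 rises to a double bond, C8-C5 rises to a double bond and C2-C8 drops to a single bond. The fork lies in the carbon that receives H10.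

In the one-five hydrogen shift to E-alkene, the H10-C6 bond forms and C5-C6 drops to a single bond. C6 becomes a methylene carbon between the vinyl group and C5, and the vinyl group stays as drawn. The product is `[CH2:10]=[CH:2]/[CH:8]=[C:5](\[CH2:6]C=C)c1cccc(Cl)c1`, in which the double bonds of the diene C10, C2, C8, C5 are cut off from the vinyl group by C6.

In the one-seven hydrogen shift to EZ-alkenes, the H10-C9 bond forms, C5-C6 drops to a single bond, C6-C11 rises to a double bond and C11-C9 drops to a single bond. The product is `C=C/C=C(\C=C/C)c1cccc(Cl)c1`, which has the same structure as the reactant, now with the methyl group at C9 and the methylene end at C10.

The forecaster reasoned that the one-five shift would be intrinsically costly. It reasoned that the product of this shift would lose cross-conjugation with the aryl-bearing double bond. For the other shift the forecaster argued that the developing and vanishing double bonds would stay conjugated with each other and with the aryl ring. It thought that the helical triene would place the methyl group close to the far terminal carbon. The forecaster expected that the one-seven shift would have the lower barrier. It guessed a figure for the gap between the two barriers.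

What follows is electronic energy at ωB97M-V/def2-TZVP on geometries from B3LYP-D3(BJ)/def2-SVP in the gas phase wherever nothing else is named, with each barrier counted from the reactant at its lowest located minimum. On the ranking of the two paths, the blind forecast that the one-seven hydrogen shift to EZ-alkenes path would have the lower barrier holds: the barrier in electronic energy above the reactant at its lowest located minimum at ωB97M-V/def2-TZVP//B3LYP-D3(BJ)/def2-SVP in the gas phase on the one-seven hydrogen shift to EZ-alkenes path, 27.3 kcal/mol, is lower than that on the one-five hydrogen shift to E-alkene path, 40.7 kcal/mol. The blind forecast of 8.0 kcal/mol for the gap by which the one-seven hydrogen shift to EZ-alkenes path would lie below the other, both barriers taken in electronic energy above the reactant at its lowest located minimum at ωB97M-V/def2-TZVP//B3LYP-D3(BJ)/def2-SVP in the gas phase, came out 5.4 kcal/mol too small.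

What do the two transition states look like? The bond orders are of Wiberg's kind, in the IAO basis, at B3LYP-D3(BJ)/def2-SVP. In the first of them the migrating hydrogen H10 sits between C10 and C6, with lengths of 1.46 Å for H10-C6 and 1.42 Å for H10-C10 at the transition state of the one-five hydrogen shift to E-alkene path. H10-C10 and H10-C6 are about equally far along at the transition state of the one-five hydrogen shift to E-alkene path. Turning to the other member, H10 sits between C10 and C9, with lengths of 1.37 Å for H10-C9 and 1.37 Å for H10-C10 at the transition state of the one-seven hydrogen shift to EZ-alkenes path. H10-C10 and H10-C9 are about equally far along at the transition state of the one-seven hydrogen shift to EZ-alkenes path.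

Now the verdict on the two paths. The one-seven hydrogen shift to EZ-alkenes path is favoured over the one-five hydrogen shift to E-alkene path, of the paths computed, and the barrier in electronic energy above the reactant at its lowest located minimum at ωB97M-V/def2-TZVP//B3LYP-D3(BJ)/def2-SVP in the gas phase of the one-seven hydrogen shift to EZ-alkenes path lies 13.4 kcal/mol below that of the one-five hydrogen shift to E-alkene path.

What sets the two transition states apart? Along the reaction coordinate, the transition state is central in both paths. The two paths are about the same in the mean share of their change in bond order that the two forming and breaking bonds have made and the synchronicity, all at the transition state. The bond that breaks is common to both paths, and the two can be set side by side there: H10-C10 at the transition state of the one-five hydrogen shift to E-alkene path, 1.42 Å, is longer than that bond at the transition state of the one-seven hydrogen shift to EZ-alkenes path, 1.37 Å.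

Next come the two products: the reaction energy in electronic energy between the separate, relaxed molecules of the two sides at ωB97M-V/def2-TZVP//B3LYP-D3(BJ)/def2-SVP in the gas phase on the one-five hydrogen shift to E-alkene path, 4.1 kcal/mol, is higher than that on the one-seven hydrogen shift to EZ-alkenes path, 0.0 kcal/mol.

A second pair of barriers comes from the calculation that supplied the geometries: the barrier in electronic energy above the reactant at its lowest located minimum at B3LYP-D3(BJ)/def2-SVP in the gas phase on the one-seven hydrogen shift to EZ-alkenes path, 21.0 kcal/mol, is lower than that on the one-five hydrogen shift to E-alkene path, 37.7 kcal/mol.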